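Let us put the reaction on the board: `O=C1CC[N+:8](=[CH2:1])[N-:5]1.COC(=O)O[CH:4]=[CH2:7]>>COC(=O)O[C@H:4]1[CH2:1][N:8]2CCC(=O)[N:5]2[CH2:7]1`. The dipole is the ring `[CH2:1]=[N+:8]1CCC(=O)[N-:5]1`, with C1 as its methylene end, N8 in the middle and N5 bonded to the ring carbonyl. The alkene `[CH2:7]=[CH:4]OC(=O)OC` has a bare methylene end, C7, and a substituted carbon, C4, which carries the methoxycarbonyloxy group through its oxygen. We draw C1-C4 and N5-C7 as the two new bonds, and a ring closes. The second member brings `[CH2:7]=[CH:4]C` to this dipole, with a methyl group on C4. The one change sits directly on C4, an atom that gains a bond, and C7 stands next to it.

What should this change do? The forecaster reasoned that the alkene's filled orbital would interact with the dipole's empty one. It reasoned that whatever raises that filled orbital should lower the barrier. The acyl part should pull some density off the oxygen on C4. The forecaster judged that oxygen a much stronger donor to the double bond than the methyl group all the same. The forecaster expected the methoxycarbonyloxy member to have the lower barrier and put a number on the gap.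

Energies are given in electronic energy at ωB97M-V/def2-TZVP//B3LYP-D3(BJ)/def2-SVP in the gas phase and a barrier is counted from the separated molecules, unless something else is named. The members are compared by their endo transition states, and the exo ones are left out. The blind forecast that the methoxycarbonyloxy member would have the lower barrier holds: the barrier in electronic energy above the separated molecules at ωB97M-V/def2-TZVP//B3LYP-D3(BJ)/def2-SVP in the gas phase for the methoxycarbonyloxy member, 10.1 kcal/mol, is lower than that for the methyl member, 12.6 kcal/mol. On the size, the blind forecast of 3.0 kcal/mol for the gap by which the methoxycarbonyloxy member would lie below the other, both barriers taken in electronic energy above the separated molecules at ωB97M-V/def2-TZVP//B3LYP-D3(BJ)/def2-SVP in the gas phase, came out 0.5 kcal/mol too large, which counts as a hit. Side by side, the barrier in electronic energy above the separated molecules at ωB97M-V/def2-TZVP//B3LYP-D3(BJ)/def2-SVP in the gas phase of the methoxycarbonyloxy member lies 2.5 kcal/mol below that of the methyl member.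

Now we turn to the two transition states and go atom by atom. We start where the group sits, at C4, the carbon of the new C1-C4 bond. Charges are IAO charges and bond orders are Wiberg bond orders in the IAO basis, at B3LYP-D3(BJ)/def2-SVP. At this carbon, the charge on C4 at the transition state of the methoxycarbonyloxy member, 0.00 e, is more positive than that at the transition state of the methyl member, -0.16 e. Next we ask about C1, N5 and C7, and how far the two new bonds have come. For these, the two members are about the same in the mean share of their change in bond order that the two forming bonds have made, the charge on C1, the charge on N5, the charge on C7 and the synchronicity, all at the transition state. Where each transition state stands on the path is a question of its own: the transition state is early in both members.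

Now we look at the end of the step. The methoxycarbonyloxy member comes to a reaction energy for the methoxycarbonyloxy member of -45.5 kcal/mol in electronic energy between the separate, relaxed molecules of the two sides at ωB97M-V/def2-TZVP//B3LYP-D3(BJ)/def2-SVP in the gas phase. The methyl member comes to a reaction energy for the methyl member of -44.5 kcal/mol in electronic energy between the separate, relaxed molecules of the two sides at ωB97M-V/def2-TZVP//B3LYP-D3(BJ)/def2-SVP in the gas phase. To close, the barrier in electronic energy above the separated molecules at B3LYP-D3(BJ)/def2-SVP in the gas phase for the methyl member, 7.9 kcal/mol, is higher than that for the methoxycarbonyloxy member, 5.2 kcal/mol.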